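Before any energy, what does the drawing itself say? The first molecule is the diene `CC[C:2]1=[CH:9][CH:8]=[CH:1]C1`: a five-membered ring in which C2-C9 and C8-C1 are drawn double, with C9-C8 drawn single between them. C2 carries an ethyl group, C1 carries a hydrogen, and a ring methylene joins the two. Its partner is the alkyne `C[C:6]#[C:7]C#N`: C6 carries a methyl group, C7 carries a cyano group, and a triple bond joins them.

What has to be known next is which end meets which. C2 and C1 are the termini of the diene, C6 and C7 are the ends of the alkyne, and two pairings exist. The meta path joins C2 to C6 and C1 to C7, as in `CC[C:2]1=[CH:9][CH:8]=[CH:1]C1.C[C:6]#[C:7]C#N>>CC[C@:2]12C[C@H:1]([CH:8]=[CH:9]1)[C:7](C#N)=[C:6]2C`. The ortho path joins C2 to C7 and C1 to C6, as in `CC[C:2]1=[CH:9][CH:8]=[CH:1]C1.C[C:6]#[C:7]C#N>>CC[C@@:2]12C[C@@H:1]([CH:8]=[CH:9]1)[C:6](C)=[C:7]2C#N`.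

Either way two bonds form, and the reacting atoms make a ring of six at the transition state. On both paths C9-C8 rises to a double bond, C2-C9 and C8-C1 each drop to a single bond, and C6-C7 goes from a triple to a double bond. The list of bonds therefore leaves the paths unseparated. What separates them is the neighbour that C2 receives: the cyano-bearing C7 on the ortho path, the methyl-bearing C6 on the meta path.

What can be argued from the structures alone? The forecaster reasoned that electrons would flow from the ring into the alkyne, with the cyano group as the activator and the ethyl group as a weak donor. It reasoned that the ethyl group on C2 would push the largest coefficient of the donor orbital onto C1. It thought that the cyano group would pull the largest acceptor coefficient onto C6. The forecaster expected that large would pair with large, C1 with C6 and C2 with C7. It thought that the slim, linear cyano group would tolerate the place beside the ethyl-bearing C2 better than the methyl group would. The forecaster judged that the ortho path would have the lower barrier. The forecaster reasoned that the weak donor and the linear alkyne would keep the gap small.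

The level is ωB97M-V/def2-TZVP//B3LYP-D3(BJ)/def2-SVP in the gas phase, the energies are given in electronic energy and a barrier is counted from the separated molecules, unless something else is named. The blind forecast that the ortho path would have the lower barrier holds: the barrier in electronic energy above the separated molecules at ωB97M-V/def2-TZVP//B3LYP-D3(BJ)/def2-SVP in the gas phase on the ortho path, 17.2 kcal/mol, is lower than that on the meta path, 18.6 kcal/mol. On the size of the separation between the two paths, the blind forecast of 2.0 kcal/mol for the gap by which the ortho path would lie below the other, both barriers taken in electronic energy above the separated molecules at ωB97M-V/def2-TZVP//B3LYP-D3(BJ)/def2-SVP in the gas phase, came out 0.6 kcal/mol too large, which counts as a hit.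

How wide is the gap between the two saddle points? The barrier in electronic energy above the separated molecules at ωB97M-V/def2-TZVP//B3LYP-D3(BJ)/def2-SVP in the gas phase of the meta path lies 1.4 kcal/mol above that of the ortho path, and the ortho path is favoured over the meta path, of the paths computed.

What of the two products at the end of each path? The reaction energy in electronic energy between the separate, relaxed molecules of the two sides at ωB97M-V/def2-TZVP//B3LYP-D3(BJ)/def2-SVP in the gas phase on the ortho path, -38.6 kcal/mol, and that on the meta path, -37.8 kcal/mol, are about the same.

Two things remain to be asked of the transition states: how far along they stand, and how evenly the new bonds are made. By bond order is meant the Wiberg bond order in the IAO basis, by charge the IAO charge, at B3LYP-D3(BJ)/def2-SVP. The transition state is early in both paths. On the shared measures of progress, the two paths are about the same in the mean share of their change in bond order that the two forming bonds have made and the charge on C1, all at the transition state.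

Where, then, do the two paths part? The synchronicity at the meta transition state, 0.91, is larger than that at the ortho transition state, 0.71. At the ortho transition state, which of the two forming bonds has come further? C1-C6 is further along than C2-C7 at the ortho transition state.

And how is charge spread over the alkyne carbons and the ethyl-bearing carbon? The ortho saddle point carries -0.14 e on C7 at the ortho transition state, 0.03 e on C6 and 0.06 e on C2. On the meta path the corresponding atoms carry -0.12 e on C7 at the meta transition state, 0.01 e on C6 and 0.04 e on C2.

One last check: does the order of the barriers hang on the choice of level? The barrier in electronic energy above the separated molecules at B3LYP-D3(BJ)/def2-SVP in the gas phase on the ortho path, 11.8 kcal/mol, is lower than that on the meta path, 13.9 kcal/mol.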